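`C[C:4]1=[CH:6][C:8](C)(C#N)[N:7]1C`

One bond has to break: C8-N7, the link between the ring nitrogen and the carbon that bears a methyl group and the cyano group. Nothing new has to form. Around that break the drawn bonds are redistributed: C8-C6 rises to a double bond, C4-C6 drops to a single bond, and C4-N7 rises to a double bond.

What does that do to the skeleton? The reactant `C[C:4]1=[CH:6][C:8](C)(C#N)[N:7]1C` is a ring of four atoms, N7, C4, C6 and C8, with methyl groups on N7, C4 and C8. Once C8-N7 is lost the ring is open, and the same four atoms stand as a chain in `C[C:4](/[CH:6]=[C:8](\C)C#N)=[N:7]\C`, with a carbon-nitrogen double bond at one end and a carbon-carbon double bond at the other.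

Which atoms take part at the top of the path? At the saddle point the reacting atoms form a ring of four atoms, the very four named above.

Where do the geometries come from? The saddle point and the minima on both sides of it were optimised at B3LYP-D3(BJ)/def2-SVP, and every other level here is a single point on those structures. The convention comes next: barriers are counted from the minimum at the reactant end of the path; unless something else is named they are given in electronic energy, in the gas phase, at B3LYP-D3(BJ)/def2-SVP.

How high is the climb at the geometry's own level, and where does the path end? The calculation gives a 27.4 kcal/mol barrier in electronic energy above the minimum at the reactant end of the path at B3LYP-D3(BJ)/def2-SVP in the gas phase. For the ring opening as a whole it gives a reaction energy in electronic energy between the minima at the two ends of the path at B3LYP-D3(BJ)/def2-SVP in the gas phase that comes to -18.2 kcal/mol.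

What is the part of the dispersion term in this barrier? According to the calculation, at B3LYP-D3(BJ)/def2-SVP, in electronic energy, the D3(BJ) dispersion term moves the barrier, counted from the minimum at the reactant end of the path, by 0.2 kcal/mol, which counts as about the same. With the term left out, the calculation gives a 27.5 kcal/mol barrier in electronic energy above the minimum at the reactant end of the path at B3LYP/def2-SVP//B3LYP-D3(BJ)/def2-SVP in the gas phase, and beside it a reaction energy in electronic energy between the minima at the two ends of the path at B3LYP/def2-SVP//B3LYP-D3(BJ)/def2-SVP in the gas phase that comes to -19.1 kcal/mol.

What does the next level give for the same saddle point? The calculation gives a 32.3 kcal/mol barrier in electronic energy above the minimum at the reactant end of the path at M06-2X/def2-TZVP//B3LYP-D3(BJ)/def2-SVP in the gas phase. Set against the geometry's own level, in electronic energy in the gas phase, the change from B3LYP-D3(BJ)/def2-SVP to M06-2X/def2-TZVP//B3LYP-D3(BJ)/def2-SVP raises the barrier, counted from the minimum at the reactant end of the path, by 4.9 kcal/mol. For the ring opening it gives a reaction energy in electronic energy between the minima at the two ends of the path at M06-2X/def2-TZVP//B3LYP-D3(BJ)/def2-SVP in the gas phase that comes to -15.7 kcal/mol.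

And the remaining level? Here the calculation gives a reaction energy in electronic energy between the minima at the two ends of the path at ωB97M-V/def2-TZVP//B3LYP-D3(BJ)/def2-SVP in the gas phase that comes to -14.3 kcal/mol. For the climb it gives a 31.8 kcal/mol barrier in electronic energy above the minimum at the reactant end of the path at ωB97M-V/def2-TZVP//B3LYP-D3(BJ)/def2-SVP in the gas phase. Against the geometry's own level, in electronic energy in the gas phase, the change from B3LYP-D3(BJ)/def2-SVP to ωB97M-V/def2-TZVP//B3LYP-D3(BJ)/def2-SVP raises the barrier, counted from the minimum at the reactant end of the path, by 4.4 kcal/mol.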